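Two bonds have to be made in `Brc1ccc([C:6]([CH:8]=[C:1]=[O:7])=[O:2])cc1.C[C:3]#[CH:5]>>C[c:3]1[o:2][c:6](-c2ccc(Br)cc2)[cH:8][c:1](=[O:7])[cH:5]1`: O2-C3 and C1-C5. No bond breaks outright; the remaining changes are changes of bond order.

The step drawn here, read from left to right, is a [4+2] cycloaddition of an alpha-oxoketene with an alkyne to a 4H-pyran-4-one.

What are the two molecules? The one with the bromine is a ketene. Its carbon C1 carries O7 by a double bond and C8 by a double bond. C8 bears one hydrogen and is joined by a single bond to C6, a ketone carbon that holds O2 by a double bond. The other substituent of C6 is a benzene ring, with bromine on the ring carbon opposite the point of attachment. The second molecule is propyne. C3 is its inner alkyne carbon and bears the methyl group; C5 is its terminal carbon and bears a hydrogen.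

Which ends meet? The atoms O2, C6, C8 and C1 make an unbroken chain of four, and C3 and C5 make a unit of two. The oxygen end of the chain, O2, forms its new bond to C3, the carbon with the methyl group. The carbon end of the chain, C1, forms its new bond to C5, the carbon with the hydrogen.

What becomes of the bonds in between? O2-C6 drops to a single bond, and C6-C8 rises to a double bond. C8-C1 drops to a single bond. C3-C5 drops from a triple to a double bond.

What does the product look like? It has a six-membered ring of five carbons and one oxygen. Going round it, the atoms run O2, C3, C5, C1, C8, C6, and back to O2.

What stands on each ring atom at the end? C3 still has its methyl group, and C6 still has the bromine-bearing benzene ring, so O2 lies between the two substituted carbons. C5 and C8 each keep a hydrogen, and they flank C1. The bond between C1 and O7 is drawn double on both sides of the reaction.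

Energies are electronic, at B3LYP-D3(BJ)/def2-SVP in the gas phase, counted from the complex of the two partners; how far a bond has come means the share made of its change in Wiberg bond order between the path's two ends.

17.5 kcal/mol is the barrier, -58.0 kcal/mol the reaction energy.

The saddle point in numbers: O2-C3 2.35 Å (bond order 0.11) and C1-C5 1.98 Å (bond order 0.40).

24%: so far, on the mean, the two forming bonds have come at the saddle point; over 102 steps of the class, computed alike, the median is 24%, and the middle eight tenths run from 15% to 27%: this step lies inside that span.

Cut in two at their median reaction energy, -58.8 kcal/mol, these steps part so: the more downhill half has its saddle points at a median of 21%, the other half at 26%: in this class the bonds have come less far at the saddle points of the more downhill steps; this step is of the less downhill half.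

Over 116 classes computed alike the classes' saddle points lie at a median of 27% in the most downhill third of the classes, by their median reaction energies (-107.7 kcal/mol to -31.9 kcal/mol), of 40% in the middle third and of 51% in the third at the uphill end (-6.0 kcal/mol to +37.8 kcal/mol); this step's class, at -58.8 kcal/mol, stands in the first third; for related steps textbooks know this direction, the more downhill the earlier the saddle point, as the Hammond postulate.

Over the steps of this step's class the bond in O2-C3's place is the further along at the saddle point in 0 of every 100, the one in C1-C5's place in 81; in 19 the two are level or no call can be made; in this step C1-C5 is the further along.

In this step's class the bonds have come within 9 points of the class's median in eight of ten or more of the steps: so much to allow for on a next step of the class; less far the more downhill that next step is.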